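The two reactants are `[CH:6]#[N+:5][O-:7]`, a three-atom unit C6, N5 and O7 with a formal positive charge on nitrogen and a negative one on oxygen, and `[CH2:4]=[C:9](CC)C(=O)OC`, whose alkene carbon C9 carries an ethyl group and a methyl ester group while C4 is a plain methylene end. In the product `CC[C@:9]1(C(=O)OC)[CH:6]=[N:5][O:7][CH2:4]1` the new bond C6-C9 forms, and O7-C4 closes a ring. C9-C4 drops to a single bond, and C6-N5 drops to a double bond. At the saddle point the reacting atoms form a ring of five atoms, with the ester carbonyl group s-trans to the reacting C9-C4 double bond.

The forecaster reasoned that pi bonding would be traded for sigma bonding, so that much energy should be released. It reasoned that the release should be trimmed somewhat because C9 becomes a quaternary centre bearing both ethyl and ester. For the barrier, the forecaster argued that the dipole carbon would have to approach the substituted alkene carbon, which should make this path the harder one. The forecaster thought that the small, unsubstituted dipole should help.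

For what comes next, energies are given in electronic energy at ωB97M-V/def2-TZVP//B3LYP-D3(BJ)/def2-SVP in the gas phase, unless something else is named, and a barrier is counted from the separated molecules. In that convention the calculation finds a barrier in electronic energy above the separated molecules at ωB97M-V/def2-TZVP//B3LYP-D3(BJ)/def2-SVP in the gas phase that comes to 13.9 kcal/mol. On the height of the saddle point, the blind forecast of 15.5 kcal/mol for the barrier in electronic energy above the separated molecules at ωB97M-V/def2-TZVP//B3LYP-D3(BJ)/def2-SVP in the gas phase came out 1.6 kcal/mol too high, which counts as a hit. The product side lies at a reaction energy of -45.6 kcal/mol in electronic energy between the separate, relaxed molecules of the two sides at ωB97M-V/def2-TZVP//B3LYP-D3(BJ)/def2-SVP in the gas phase. The blind forecast of -47.0 kcal/mol for the reaction energy in electronic energy between the separate, relaxed molecules of the two sides at ωB97M-V/def2-TZVP//B3LYP-D3(BJ)/def2-SVP in the gas phase came out 1.4 kcal/mol too low, which counts as a hit.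

The same saddle point can be counted from another starting point. The two partners form a complex on the way in, and from there the climb comes out as a barrier in electronic energy above the complex of the two partners at ωB97M-V/def2-TZVP//B3LYP-D3(BJ)/def2-SVP in the gas phase that comes to 18.2 kcal/mol. At the level of the geometry itself, counted from the complex of the two partners the barrier in electronic energy at B3LYP-D3(BJ)/def2-SVP in the gas phase is 5.7 kcal/mol higher than counted from the separated molecules. One caution: in a basis of this size each partner borrows the other's basis functions once the two are close, which lowers the complex and the transition state by a few kcal/mol against the separated molecules (basis-set superposition).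

The level of theory is the other setting that can be varied on fixed geometries: keeping the structures of the saddle point and of the minima on both sides as B3LYP-D3(BJ)/def2-SVP gave them, the barrier in electronic energy above the separated molecules in the gas phase is 9.9 kcal/mol at B3LYP-D3(BJ)/def2-SVP, 12.2 kcal/mol at B3LYP-D3(BJ)/def2-TZVP, 13.5 kcal/mol at ωB97X-D/def2-SVP and 13.9 kcal/mol at ωB97M-V/def2-TZVP. Taken against the geometry's own level, in electronic energy in the gas phase, the change from B3LYP-D3(BJ)/def2-SVP to B3LYP-D3(BJ)/def2-TZVP//B3LYP-D3(BJ)/def2-SVP raises the barrier, counted from the separated molecules, by 2.3 kcal/mol. With the basis set kept and the functional exchanged, in electronic energy in the gas phase, the change from B3LYP-D3(BJ)/def2-SVP to ωB97X-D/def2-SVP//B3LYP-D3(BJ)/def2-SVP raises the barrier, counted from the separated molecules, by 3.5 kcal/mol.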